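The bonds to be made and broken can be read from `C[N:3]1[C:4](=[O:8])[C:2](=[O:6])[CH:10]=[C:5]1c1cccc([N+](=O)[O-])c1>>C/[N:3]=[C:5](\c1cccc([N+](=O)[O-])c1)[CH:10]=[C:2]=[O:6].[C-:4]#[O+:8]`: N3-C4 and C4-C2 break, and no new pair of atoms becomes bonded. As drawn, from left to right, this step is a loss of carbon monoxide from a pyrrole-2,3-dione to an imidoylketene. The reactant `C[N:3]1[C:4](=[O:8])[C:2](=[O:6])[CH:10]=[C:5]1c1cccc([N+](=O)[O-])c1` is a five-membered ring of N3, C4, C2, C10 and C5. N3 carries a methyl group and is bonded to C5 and to the carbonyl carbon C4, which bears O8. C2, the neighbouring carbonyl carbon, bears O6 and is bonded to C10, a ring carbon with one hydrogen. C10 is joined to C5 by the one carbon-carbon double bond of the ring, and C5 carries the aryl group, a phenyl ring with a nitro group in the meta position. Of the two bonds that break, N3-C4 joins the ring nitrogen to a carbonyl carbon, and C4-C2 joins the two carbonyl carbons. C4 leaves with O8 as `[C-:4]#[O+:8]`, in which C4-O8 is drawn as a triple bond, with a formal negative charge on C4 and a formal positive charge on O8. In `C/[N:3]=[C:5](/[CH:10]=[C:2]=[O:6])c1cccc([N+](=O)[O-])c1` the atoms form an open chain that runs from the methyl group through N3, C5, C10 and C2 to O6. N3-C5 rises to a double bond. C10-C5 drops to a single bond. C2-C10 rises to a double bond, and C2 carries double bonds to both C10 and O6. The geometries are those optimised in the gas phase, and a solvent model enters by single-point energies on them; each barrier stands above the reactant at its lowest located minimum; every barrier here is an electronic energy at B3LYP-D3(BJ)/def2-SVP. The barrier of this step is 50.0 kcal/mol in a conductor-like polarizable continuum model of acetonitrile, 51.7 kcal/mol in the SMD (solvation model based on density) continuum model of acetonitrile, and the shift is +1.7 kcal/mol. Across the 245 steps counted in this class, a median shift of +1.6 kcal/mol is found, and a span of +1.3 kcal/mol to +1.9 kcal/mol for eight of ten; this step is one of the counted; it lies within that span. If a further step of this class is in question, add 1.6 kcal/mol to the value in the conductor-like model of acetonitrile, and the result estimates that step's barrier in the SMD model of acetonitrile, the margin being 0.3 kcal/mol, the farthest that the span runs from its median; the margin speaks of the shift alone and leaves open whether either model is right. Worked through for this step, 50.0 kcal/mol plus 1.6 kcal/mol equals 51.6 kcal/mol, while the SMD model of acetonitrile gives 51.7 kcal/mol; the two lie 0.1 kcal/mol apart, inside the margin; without the 1.6 kcal/mol of the rule the gap is 1.7 kcal/mol.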